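Let us begin with the bonds that change, read off the drawing: `CC[N+:8](=[CH2:7])[O-:9].C[C:3]([N+](=O)[O-])=[CH2:4]>>CC[N:8]1[CH2:7][CH2:4][C@@:3](C)([N+](=O)[O-])[O:9]1`. One molecule holds a carbon-nitrogen double bond with an oxide oxygen and an ethyl group on the nitrogen; the other holds a terminal alkene whose inner carbon bears a methyl group and a nitro group. Two bonds form, C7-C4 and O9-C3, and a saturated ring with adjacent nitrogen and oxygen closes.

To name the molecules, partner A is `[CH2:7]=[N+:8]([O-:9])CC`, which bears C7, N8 and O9, and partner B is `[CH2:4]=[C:3](C)[N+](=O)[O-]`, which bears C3 and C4. We also fix the starting place on the board: where the path begins, the two partners lie side by side in one complex.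

Reactant end of the path, transition state, product end: in that order, the labelled atoms' IAO charges, at B3LYP-D3(BJ)/def2-SVP, in e: C7 -0.26, -0.18, -0.15; N8 0.29, 0.21, -0.09; O9 -0.52, -0.42, -0.30; C4 -0.28, -0.30, -0.27; C3 0.09, 0.08, 0.27.

We look at the oxide oxygen, which is drawn with a formal negative charge next to the positive nitrogen; in the calculation, on the way to the transition state O9 has become more positive by 0.10 e: the largest such shift among the labelled atoms. That oxygen belongs to the molecule with the ethyl group, and over the whole fragment the computed picture is that partner A as a whole bears a net charge of +0.10 e at the transition state: it has given up that much negative charge to the other partner. The larger part of the shift in charge on the labelled atoms takes place after the transition state.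

Once more in the order reactant end of the path, transition state, product end, the bonds that change have these Wiberg orders (IAO basis, at B3LYP-D3(BJ)/def2-SVP): C7-C4 0.02, 0.45, 0.99; O9-C3 0.02, 0.26, 1.02; C7-N8 1.59, 1.34, 1.00; C4-C3 1.86, 1.46, 0.98; N8-O9 1.29, 1.27, 0.92.

The carbon-carbon bond joins the two methylene ends, while the oxygen-carbon bond lands on the alkene carbon that holds the methyl and nitro groups; of the bonds that form or break, C7-C4, which forms, has come furthest at the transition state, 45% of its change in bond order, and O9-C3, which forms, least, 24%. O9 keeps its link to the nitrogen while it meets that carbon, and here are the Wiberg orders of an atom's own changing bonds, summed at the reactant end of the path, then at the transition state, then at the product end: O9 (O9-C3 and N8-O9): 1.31, 1.53, 1.94, with a value at the transition state that is neither its lowest nor its highest by as much as 0.10.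

At the exo transition state the reacting atoms form a ring of five atoms, and for it the calculation finds a barrier of 8.3 kcal/mol in electronic energy above the separated molecules at ωB97M-V/def2-TZVP//B3LYP-D3(BJ)/def2-SVP in the gas phase.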